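Two bonds have to be made in `COC(=O)[N:2]=[N+:4]=[N-:3].CC(C)(C)[C:5]#[C:9]C>>COC(=O)[n:2]1[n:4][n:3][c:9](C)[c:5]1C(C)(C)C`: N2-C5 and N3-C9. The step drawn here, read from left to right, is a 1,3-dipolar cycloaddition of an azide to an alkyne. Start with the left side. In `COC(=O)[N:2]=[N+:4]=[N-:3]` a chain of three nitrogens runs N2, N4, N3, and N2 carries the methoxycarbonyl group, while N3 stands at the open end of the chain. In `C[C:9]#[C:5]C(C)(C)C` a triple bond joins C5 and C9; C5 bears the tert-butyl group and C9 bears a methyl group. Now the right side. In `COC(=O)[n:2]1[n:4][n:3][c:9](C)[c:5]1C(C)(C)C` those same five atoms, N2, N4, N3, C9 and C5, make up a ring. N2 is joined to C5 and to N4, N3 is joined to C9 and to N4, and C5 is joined to C9. The methoxycarbonyl group stays on N2, so the nitrogen with that group ends up bonded to the carbon with the tert-butyl group. C9, with its methyl group, ends up bonded to N3, the far nitrogen of the chain.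

A chemist planning this step wants a few plain numbers from it. For those numbers, unless something else is named, barriers are counted from the complex of the two partners and given in electronic energy, in the gas phase, at B3LYP-D3(BJ)/def2-SVP; the charges are IAO charges and the bond orders are of Wiberg's kind, in the IAO basis. How high is the barrier for this step? The calculation gives a barrier of 21.2 kcal/mol above the complex of the two partners, in electronic energy at B3LYP-D3(BJ)/def2-SVP in the gas phase. Right beside it stands a barrier of 25.1 kcal/mol above the complex of the two partners, in electronic energy at ωB97M-V/def2-TZVP//B3LYP-D3(BJ)/def2-SVP in the gas phase.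

Where does the transition state lie? The transition state is reached at 26% of the stretch of the path in which the bonds change. The two forming bonds have made 22% of their change in bond order at the transition state, on average: by that measure (under 40% early, over 60% late) it is early; where it lies on the way, in per cent of the stretch, is another measure. Along the path the bonds change in one stage. The atoms to watch are N2 with C5 and N3 with C9: the point at 26% of the stretch of the path in which the bonds change has an electronic energy at B3LYP-D3(BJ)/def2-SVP in the gas phase of 21.2 kcal/mol above the complex of the two partners, with 2.37 Å for N2-C5 (bond order 0.21), 2.07 Å for N3-C9 (0.34).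

What do N2-C5 and N3-C9 look like toward the close of the stretch? The point at 99% of that stretch has an energy of -36.5 kcal/mol, with 1.49 Å for N2-C5 (bond order 1.10), 1.38 Å for N3-C9 (1.22). Note that at 99% of that stretch the path is not yet at its end: the energy there lies 15.9 kcal/mol above the minimum at the product end of the path. Across the whole path the calculation shows a reaction energy of -52.4 kcal/mol between the minima at the two ends of the path, in electronic energy at B3LYP-D3(BJ)/def2-SVP in the gas phase.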